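`c1ccc([C:1]2([C:2](=[O:6])[N-:4][Cl:8])CC2)cc1`

What sits on the reacting atoms? The reactant holds a three-membered carbon ring and a phenyl group. C1 is a member of that ring, bears the phenyl group and is bonded to the carbonyl carbon C2. C2 carries O6 and N4, and N4 carries Cl8 and the formal negative charge.

What changes between the two ends? The step as drawn is `c1ccc([C:1]2([C:2](=[O:6])[N-:4][Cl:8])CC2)cc1>>c1ccc([C:1]2([N:4]=[C:2]=[O:6])CC2)cc1.[Cl-:8]`. The step drawn here, read from left to right, is a Hofmann rearrangement of an N-haloamide anion to an isocyanate and a halide ion. C1-N4 forms, while C1-C2 and N4-Cl8 break. C2-N4 rises to a double bond. On the product side N4 stands between C1 and C2, and O6 stays on C2. Cl8 leaves as an ion, and the ring and the phenyl group stay on C1.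

The drawing leaves three things open: how high the climb to the saddle point is, how far that figure moves from one level to another, and where the energy of the path ends.

How high is the climb, then? One saddle point can carry several numbers, each of them correct, and each needs its convention. The setting, unless another is named: electronic energy, ωB97M-V/def2-TZVP//B3LYP-D3(BJ)/ma-def2-SVP (with p functions on hydrogen), a conductor-like polarizable continuum model of water, with a barrier measured from the reactant at its lowest located minimum; the geometries were optimised in that medium too. For this rearrangement, the calculation arrives at a barrier of 20.3 kcal/mol at ωB97M-V/def2-TZVP//B3LYP-D3(BJ)/ma-def2-SVP (with p functions on hydrogen) in a conductor-like polarizable continuum model of water, in electronic energy, above the reactant at its lowest located minimum.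

What becomes of that figure at other levels, on the same structures? In the calculation, keeping the structures of the saddle point and of the minima on both sides as B3LYP-D3(BJ)/ma-def2-SVP (with p functions on hydrogen) gave them, the barrier in electronic energy above the reactant at its lowest located minimum in a conductor-like polarizable continuum model of water is 12.7 kcal/mol at B3LYP-D3(BJ)/ma-def2-SVP (with p functions on hydrogen), 20.6 kcal/mol at M06-2X/def2-TZVP, 18.2 kcal/mol at PBE0-D3(BJ)/def2-TZVP, 19.4 kcal/mol at ωB97X-D/def2-TZVP and 20.3 kcal/mol at ωB97M-V/def2-TZVP.

Where does the step lead? The path shows a reaction energy of -45.3 kcal/mol at B3LYP-D3(BJ)/ma-def2-SVP (with p functions on hydrogen) in a conductor-like polarizable continuum model of water, in electronic energy, between the minima at the two ends of the path. The step has a reaction energy of -37.9 kcal/mol at ωB97M-V/def2-TZVP//B3LYP-D3(BJ)/ma-def2-SVP (with p functions on hydrogen) in a conductor-like polarizable continuum model of water, in electronic energy, between the minima at the two ends of the path.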